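In `CC(=O)[C:8]#[N+:6][O-:2].O=C/[CH:9]=[CH:5]/c1ccco1>>CC(=O)[C:8]1=[N:6][O:2][C@@H:5](c2ccco2)[C@@H:9]1C=O`, how far along its path does the saddle point lie, and where does that stand among steps of its class?

Let us begin with the ring of atoms in which the bonds change. At the saddle point it holds five atoms: C8, N6, O2, C5 and C9. Three of them, C8, N6 and O2, come from one molecule, `CC(=O)C#[N+][O-]`, and the other two, C9 and C5, come from the other, `O=C/C=C/c1ccco1`. The product of the step is `CC(=O)C1=NO[C@@H](c2ccco2)[C@@H]1C=O`. As drawn, from left to right, this step is a 1,3-dipolar cycloaddition of a nitrile oxide to an alkene.

Take the nitrile oxide. Read it from the left: a methyl group, a carbonyl carbon, then C8, N6 and O2 in a row. C8 is triple-bonded to N6. N6 carries the formal positive charge and O2 the formal negative charge, and neither bears any further group. C8 carries one substituent, the acetyl group, whose carbonyl carbon stands directly on this reacting atom.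

Now the alkene. C9 and C5 are joined by the double bond, and each bears one hydrogen. C9 carries the formyl group, with the aldehyde carbon directly on C9. C5 carries the furan ring, bound through the ring carbon next to the furan oxygen. The two ends of this double bond therefore bear different groups.

Which bonds change? Two bonds form. C8-C9 is a new bond that joins the carbon of the nitrile oxide to the alkene carbon with the formyl group. O2-C5 is a new bond that joins the oxygen to the alkene carbon with the furan ring. Nothing in the drawn structures breaks outright. C8-N6 drops to a double bond, and C9-C5 drops to a single bond.

In the product, C8, N6, O2, C5 and C9 stand in one ring, closed in the same step by C8-C9 and O2-C5. The acetyl group stays on C8, the formyl group on C9 and the furan ring on C5. The formal charges on N6 and O2 are gone, and C5 and C9 are drawn as stereocentres, each still with its hydrogen.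

How far a bond has come means the share that it has made of its change in Wiberg bond order between the path's two ends; energies are electronic, at B3LYP-D3(BJ)/def2-SVP, in the gas phase, counted from the complex of the two partners. The step has a barrier of 14.0 kcal/mol and a reaction energy of -19.9 kcal/mol. The saddle point has C8-C9 at 2.13 Å (bond order 0.34) and O2-C5 at 2.36 Å (bond order 0.20). 29%: so far, on the mean, the two forming bonds have come at the saddle point; over 1,461 steps of the class, computed alike, the median is 26%, and the middle eight tenths run from 21% to 31%: this step lies inside that span. Of these steps the half with a reaction energy of -34.6 kcal/mol or under has its saddle points at a median of 24%, the other half at 29%: in this class the bonds have come less far at the saddle points of the more downhill steps; this step is of the less downhill half. Three classes, computed alike and ordered by their median reaction energies, each with that median and, behind it, the median of how far the bonds have come at its saddle points: this step's own class, 1,461 steps: -34.6 kcal/mol, 26%; 37 steps of the kind a transfer of two hydrogens from formic acid to an imine, drawn as one step: -17.3 kcal/mol, 50%; 143 steps of the kind a [2+2] cycloreversion of a beta-lactone to a ketene and a carbonyl compound: +25.4 kcal/mol, 62%. For steps of this kind the more reliable ωB97M-V/def2-TZVP puts the reaction energy about 10 kcal/mol lower than B3LYP-D3(BJ)/def2-SVP does, which would make it about -30 kcal/mol for this step. At ωB97M-V/def2-TZVP the median reaction energy for this step's class would be about -45 kcal/mol in place of -34.6 kcal/mol.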